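The question is this: when `C=CC#[N+][O-]` adds across the ring double bond of `COC1=CCCC1=O`, which of the two possible orientations has the lower barrier, and in what do the two transition states differ?

Both paths begin from the same pair of molecules, `C=C[C:5]#[N+:9][O-:1]` and `CO[C:3]1=[CH:7]CCC1=O`. The molecule with the vinyl group is a nitrile oxide: C5 carries the vinyl group and is joined to N9, and N9 is joined to O1, with a formal positive charge on N9 and a formal negative charge on O1. The other molecule is a five-membered ring ketone with a double bond between C3 and C7. C3 carries the methoxy group and stands next to the ketone carbon, while C7 carries a hydrogen. Whichever way the two meet, the ends of the chain, C5 and O1, bond to the ends of the double bond, C3 and C7. In each product C3-C7 drops to a single bond, and C5-N9, drawn triple in the reactant, is drawn double. The new ring holds five atoms, C5, N9, O1, C3 and C7, and it shares the edge C3-C7 with the old ring. Both products keep the ketone, the methoxy group on C3 and the hydrogen on C7.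

The fork lies in which end goes where. Path 1 is `C=C[C:5]#[N+:9][O-:1].CO[C:3]1=[CH:7]CCC1=O>>C=C[C:5]1=[N:9][O:1][C@@H:7]2CCC(=O)[C@:3]12OC`: C5-C3 forms and O1-C7 forms, giving `C=C[C:5]1=[N:9][O:1][C@@H:7]2CCC(=O)[C@:3]12OC`. Here C3 ends up bonded to C5, and O1 is bonded to C7. Path 2 is `C=C[C:5]#[N+:9][O-:1].CO[C:3]1=[CH:7]CCC1=O>>C=C[C:5]1=[N:9][O:1][C@@:3]2(OC)C(=O)CC[C@@H:7]12`: C5-C7 forms and O1-C3 forms, giving `C=C[C:5]1=[N:9][O:1][C@@:3]2(OC)C(=O)CC[C@@H:7]12`. Here C3 ends up with two oxygens, that of the methoxy group and O1, and C5 is bonded to C7. At the transition state of each path the reacting atoms form a ring of five atoms.

Three things are open. How far have the new bonds come at each transition state? How high is each barrier? And how do the charges on the reacting atoms compare between the two transition states?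

Start with the bonds. By bond order is meant the Wiberg bond order in the IAO basis, by charge the IAO charge, at B3LYP-D3(BJ)/def2-SVP. Take the new bonds in turn. C5-C3 has made 32% of its change in bond order at the transition state of path 1, and O1-C7 has made 32% of its change in bond order. The other orientation brings the other pair of bonds. C5-C7 has made 29% of its change in bond order at the transition state of path 2, and O1-C3 has made 12% of its change in bond order. Which of this pair has come further? C5-C7 is further along than O1-C3 at the transition state of path 2. And where do the two saddle points stand on the road from reactants to products? In the calculation, the transition state is early in both paths.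

Now the energies: how high are the two barriers? Barriers are counted from the separated molecules; unless something else is named they are given in electronic energy, in the gas phase, at ωB97M-V/def2-TZVP//B3LYP-D3(BJ)/def2-SVP. Set beside each other, from path 1 to path 2 the barrier in electronic energy above the separated molecules at ωB97M-V/def2-TZVP//B3LYP-D3(BJ)/def2-SVP in the gas phase goes down by 3.2 kcal/mol, from 14.7 kcal/mol to 11.5 kcal/mol. On that count, path 2 is favoured over path 1, of the paths computed. Turning from the saddle points to the products of the two additions, the reaction energy in electronic energy between the separate, relaxed molecules of the two sides at ωB97M-V/def2-TZVP//B3LYP-D3(BJ)/def2-SVP in the gas phase on path 1, -43.1 kcal/mol, is higher than that on path 2, -47.7 kcal/mol.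

How do the two transition states compare in charge? The atom C5 is the place to begin: the charge on C5 at the transition state of path 1, 0.04 e, and that at the transition state of path 2, 0.03 e, are about the same. The ends of the former double bond come next. At C3 and C7 the computed charges are 0.12 e on C3 at the transition state of path 1 and -0.11 e on C7. The same two atoms carry 0.17 e on C3 at the transition state of path 2 and -0.17 e on C7. For O1, the atom with the formal negative charge in the reactant, the calculation gives -0.32 e on O1 at the transition state of path 1 and -0.34 e on O1 at the transition state of path 2.

A last look goes back to the two barriers: the barrier in electronic energy above the separated molecules at B3LYP-D3(BJ)/def2-SVP in the gas phase on path 2, 4.2 kcal/mol, is lower than that on path 1, 10.0 kcal/mol.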